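In this case the substituents can be read directly off the ring of `C[C:5]1=[CH:3][C@H:7](Cl)[O:6]1`, a four-membered ring of three carbons and one oxygen. C5 bears the methyl group and is joined to O6 by a single bond and to C3 by the ring's double bond. C3 carries one hydrogen. C7 is the saturated ring carbon: it bears the chlorine and a hydrogen, and it is bonded to C3 and to O6. The chlorine therefore stands on one end of the ring's carbon-oxygen bond that opens, and the methyl group stands on the carbon bonded to the other side of O6. The drawing of `C[C:5]1=[CH:3][C@@H:7](Cl)[O:6]1` differs in one respect alone, the sense of the stereocentre at C7. The two drawings are mirror images, and either enantiomer can take either of the paths that follow.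

Two paths are set out here, `C[C:5]1=[CH:3][C@H:7](Cl)[O:6]1>>C[C:5](/[CH:3]=[CH:7]/Cl)=[O:6]` and `C[C:5]1=[CH:3][C@@H:7](Cl)[O:6]1>>C[C:5](/[CH:3]=[CH:7]\Cl)=[O:6]`, and their list of changing bonds is common to both. O6-C7 breaks, O6-C5 rises to a double bond, C3-C7 rises to a double bond, and C5-C3 drops to a single bond. The open chain that remains runs O6, C5, C3, C7, with the chlorine at its end. What separates the paths is their name, and that name lies in the new alkene. In `C[C:5](=[O:6])/[CH:3]=[CH:7]/Cl`, the E-alkene, the chlorine on C7 and C5 on C3 lie on opposite sides of the C3-C7 double bond; in `CC(=O)/C=C\Cl`, the Z-alkene, they lie on one side.

Several questions stay open. Where does each transition state stand between ring and open chain? How high does each one lie? Do the two products differ in energy as well? Do the atoms of the breaking bond carry different charges on the two paths?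

Start with the position of the saddle points. For the description of atoms and bonds, charges are IAO charges and bond orders are Wiberg bond orders in the IAO basis, at B3LYP-D3(BJ)/def2-SVP. As to where the saddle point falls between ring and open chain, the transition state is central in both paths.

The energies come next. Here barriers are counted from the reactant at its lowest located minimum; unless something else is named they are given in electronic energy, in the gas phase, at ωB97M-V/def2-TZVP//B3LYP-D3(BJ)/def2-SVP. For the two saddle points, the calculation finds that from the E-alkene path to the Z-alkene path the barrier in electronic energy above the reactant at its lowest located minimum at ωB97M-V/def2-TZVP//B3LYP-D3(BJ)/def2-SVP in the gas phase goes up by 12.2 kcal/mol, from 23.3 kcal/mol to 35.5 kcal/mol. Set side by side, the E-alkene path is favoured over the Z-alkene path, of the paths computed.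

Now the products, two alkenes that differ in the arrangement about C3-C7. The reaction energy in electronic energy between the separate, relaxed molecules of the two sides at ωB97M-V/def2-TZVP//B3LYP-D3(BJ)/def2-SVP in the gas phase on the E-alkene path, -23.6 kcal/mol, is lower than that on the Z-alkene path, -21.1 kcal/mol.

Then the transition states themselves. O6 and C7 are the atoms of the bond that breaks, and the chlorine stands on C7. What charges do these atoms carry on the two paths? The two paths are about the same in the charge on O6 and the charge on C7, all at the transition state.

How far does the gap between the paths hang on the level of theory? The barrier in electronic energy above the reactant at its lowest located minimum at B3LYP-D3(BJ)/def2-SVP in the gas phase on the E-alkene path, 19.6 kcal/mol, is lower than that on the Z-alkene path, 31.3 kcal/mol.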